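The methoxymethyl member: `COC[C@@H:9]1[C:7](=O)[CH:2]=[C:5]1c1ccccc1>>COC/[CH:9]=[C:5](\c1ccccc1)[CH:2]=[C:7]=O`

The trifluoromethyl member: `O=[C:7]1[CH:2]=[C:5](c2ccccc2)[C@H:9]1C(F)(F)F>>O=[C:7]=[CH:2]/[C:5](c1ccccc1)=[CH:9]/C(F)(F)F`

Taken from left to right as drawn, the one reaction is an electrocyclic ring opening of a cyclobutenone to a vinylketene and so is the other.

One group is all that separates the two structures: C9 carries a methoxymethyl group in the methoxymethyl member and a trifluoromethyl group in the trifluoromethyl member. Left-hand side, in both members: a four-membered ring holding a ketone and one ring double bond. Going round that ring, the atoms are C9, C7, C2 and C5, with C5 bonded back to C9. C7 holds the carbonyl oxygen, C2-C5 is the ring double bond, and C9 is the saturated ring carbon, with one hydrogen and the varied group on it. Right-hand side, in both members: the four-membered ring is gone, and the same atoms make an open chain in the sequence C9, C5, C2, C7, ending in the ketene oxygen on C7.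

The bond changes, once for both members: C7-C9 breaks. C5-C9 rises to a double bond. C7-C2 rises to a double bond. C2-C5 drops to a single bond.

Now the group. On the left-hand side it sits directly on C9, an atom at one end of the breaking C7-C9 and of C5-C9. On the right-hand side it is still on C9, now an alkene carbon double-bonded to C5, and C7 stands three bonds along the chain from C9. In the methoxymethyl member a methylene carbon is the atom on C9, with the methoxy oxygen one atom further off. In the trifluoromethyl member the carbon on C9 holds the three fluorines.

Either member's reaction energy is a difference between the reactant and the product, each at its lowest located minimum: right-hand side less left-hand side; the four numbers rest on the structures optimised at B3LYP-D3(BJ)/def2-SVP, on which the harmonic frequencies are computed at the same level; which member has the lower, that is the more negative, reaction energy is said only for differences above 1.0 kcal/mol; only the kind of energy changes; level and medium stay B3LYP-D3(BJ)/def2-SVP and the gas phase; the zero-point-corrected energy of a molecule is its electronic energy together with what its harmonic vibrations hold at absolute zero.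

The methoxymethyl member's reaction energy in electronic energy amounts to 2.7 kcal/mol, the trifluoromethyl member's to 4.1 kcal/mol; the difference comes to 1.4 kcal/mol, and the lower value belongs to the methoxymethyl member.

In the zero-point-corrected energy, 1.6 kcal/mol is computed as the reaction energy of the methoxymethyl member, 2.9 kcal/mol as that of the trifluoromethyl member: the methoxymethyl member is lower in reaction energy by 1.3 kcal/mol.

The difference, the trifluoromethyl member's reaction energy less the methoxymethyl member's, is what a formal exchange would cost or give: the trifluoromethyl member's reaction forwards together with the methoxymethyl member's backwards.

The step from electronic energy to the zero-point-corrected energy changes the reaction energy of the methoxymethyl member by -1.1 kcal/mol and that of the trifluoromethyl member by -1.2 kcal/mol; the difference between the two changes by 0.1 kcal/mol, from +1.4 kcal/mol to +1.3 kcal/mol.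

Within the class (275 counted pairs from 256 reactions), this change of the kind of energy shifts a reaction energy by 1.1 kcal/mol and the difference within a pair by 0.2 kcal/mol, median sizes; in eight pairs out of ten the difference changes by at most 0.4 kcal/mol; of 198 pairs with a lower member in electronic energy, that member is still the lower in the zero-point-corrected energy in 193, the other one in none, and the call is too close in 5; that count includes this pair.

Given a further pair from this class, estimate the difference in the zero-point-corrected energy by the one in electronic energy; eight times out of ten the two lie within 0.4 kcal/mol; of the 198 ranked pairs the ranking survives in 193; the 0.2 kcal/mol of a difference compares with 1.1 kcal/mol for a reaction energy on its own: at least double; the counts compare one setting with the other and give no verdict on the harmonic treatment.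

The rule, applied to this pair, misses by 0.1 kcal/mol, within the 0.4 kcal/mol allowed; the methoxymethyl member stays the lower member, in electronic energy and in the zero-point-corrected energy.

How often such an estimate holds was counted on some computed cases of the class; for further cases it may hold less often.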